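`C[n:2]1[n:9][n:6][c:1](-c2ccc(-c3cccnc3)o2)[n:7]1`

The bonds that have to be broken are C1-N6 and N2-N9, and none is drawn as newly made, in the reaction `C[n:2]1[n:9][n:6][c:1](-c2ccc(-c3cccnc3)o2)[n:7]1>>C[N-:2][N+:7]#[C:1]c1ccc(-c2cccnc2)o1.[N:9]#[N:6]`. As drawn, from left to right, this step is a loss of dinitrogen from a 2-substituted tetrazole to a nitrile imine. The reactant contains a tetrazole, a five-membered ring of four nitrogen atoms and one carbon atom. Round this ring the atoms run N2, N9, N6, C1 and N7, with N7 joined back to N2. N2 carries a methyl group, and N9, N6 and N7 carry no substituent. C1 carries a furan, joined through a carbon next to the furan oxygen. The other carbon next to that oxygen bears a pyridine ring, attached through a carbon separated from the pyridine nitrogen by one further carbon atom. With C1-N6 and N2-N9 broken, N9 and N6 make up a separate molecule, dinitrogen, in which N9-N6 is drawn as a triple bond. The remaining atoms form an open chain: the methyl group on N2, then N7, then C1, then the furan. C1-N7 is drawn in this product as a triple bond. N2 bears a formal negative charge and N7 a formal positive charge, whereas the reactant is drawn with no formal charges. The structures are the gas-phase ones throughout, and a solvent model is laid on them in single-point calculations; as its zero a barrier has the reactant at its lowest located minimum; the barriers told here are electronic energies, all at B3LYP-D3(BJ)/def2-SVP. For this step the calculation gives a barrier of 43.7 kcal/mol in the gas phase and of 47.1 kcal/mol in a conductor-like polarizable continuum model of acetonitrile, a shift of +3.4 kcal/mol with the change of medium. Across the 274 steps counted in this class, the shifts centre on a median of +3.0 kcal/mol, with eight of ten inside +1.0 kcal/mol to +3.6 kcal/mol; this step belongs to those counted and lies within that span. As for a further step of this class, add 3.0 kcal/mol to its barrier in the gas phase to estimate the one in the conductor-like model of acetonitrile, the margin being 2.0 kcal/mol, the span's greatest distance from the median; such a margin leaves the continuum model's own error aside; the margin of this class is larger than half of its median shift (2.0 kcal/mol against 3.0 kcal/mol): in eight of ten counted steps the barrier shifts the same way, by +1.0 kcal/mol at one end and +3.6 kcal/mol at the other. Taking this step as the case, 43.7 kcal/mol plus 3.0 kcal/mol is 46.7 kcal/mol, and the calculation in the conductor-like model of acetonitrile has 47.1 kcal/mol, so that 0.4 kcal/mol lies between the two, inside the margin; without the 3.0 kcal/mol of the rule the gap is 3.4 kcal/mol.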